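`C[C:5]1=[C:2](c2ccc(F)cc2)[CH2:6][C:3](=O)[O:7][CH2:4]1`

All right, let us look at the board and read the drawing slowly. We have a six-membered ring that holds one oxygen, O7, and one carbon-carbon double bond, drawn between C2 and C5. C5 carries a methyl group and C2 carries a fluorophenyl group. C3 is the carbonyl carbon of the ring's ester group, bonded to O7. Two methylene groups complete the ring: C6 stands between C2 and C3, and C4 stands between C5 and O7.

Here is the step as drawn: `C[C:5]1=[C:2](c2ccc(F)cc2)[CH2:6][C:3](=O)[O:7][CH2:4]1>>C[C:5]([C:2](c1ccc(F)cc1)=[CH2:6])=[CH2:4].O=[C:3]=[O:7]`. As drawn, from left to right, this step is a retro-hetero-Diels-Alder loss of carbon dioxide from a 3,6-dihydro-2-pyranone to a diene.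

Setting the two sides against each other, we see that two bonds break, C6-C3 and C4-O7. C6-C2 rises to a double bond, and so does C5-C4, while C2-C5 drops to a single bond. O7-C3 rises to a double bond as carbon dioxide leaves. The saddle point and the minima on both sides were optimised at B3LYP-D3(BJ)/def2-SVP, and every other level we write up here is a single point on those geometries. So what is open for us? How high is the barrier at the level of the geometries? What does each single point give for this same saddle point, and how far from the first number does each one stand?

What follows is electronic energy at B3LYP-D3(BJ)/def2-SVP in the gas phase wherever nothing else is named, with each barrier counted from the reactant at its lowest located minimum. For our ring the calculation gives a 37.7 kcal/mol barrier in electronic energy above the reactant at its lowest located minimum at B3LYP-D3(BJ)/def2-SVP in the gas phase. Our first single point yields a 37.8 kcal/mol barrier in electronic energy above the reactant at its lowest located minimum at B3LYP/6-31G(d)//B3LYP-D3(BJ)/def2-SVP in the gas phase. The second brings a 34.9 kcal/mol barrier in electronic energy above the reactant at its lowest located minimum at B3LYP-D3(BJ)/def2-TZVP//B3LYP-D3(BJ)/def2-SVP in the gas phase. With the third name on the board we write down a 45.5 kcal/mol barrier in electronic energy above the reactant at its lowest located minimum at M06-2X/def2-TZVP//B3LYP-D3(BJ)/def2-SVP in the gas phase. The fourth single point gives us a 43.0 kcal/mol barrier in electronic energy above the reactant at its lowest located minimum at ωB97X-D/def2-TZVP//B3LYP-D3(BJ)/def2-SVP in the gas phase.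

Now we turn to the balance between the ring and its two fragments. We start from a 4.2 kcal/mol reaction energy in electronic energy between the separate, relaxed molecules of the two sides at B3LYP-D3(BJ)/def2-SVP in the gas phase. Beside it we place a 0.8 kcal/mol reaction energy in electronic energy between the separate, relaxed molecules of the two sides at B3LYP/6-31G(d)//B3LYP-D3(BJ)/def2-SVP in the gas phase. Next on the board stands a -2.4 kcal/mol reaction energy in electronic energy between the separate, relaxed molecules of the two sides at B3LYP-D3(BJ)/def2-TZVP//B3LYP-D3(BJ)/def2-SVP in the gas phase. Then we note a 2.9 kcal/mol reaction energy in electronic energy between the separate, relaxed molecules of the two sides at M06-2X/def2-TZVP//B3LYP-D3(BJ)/def2-SVP in the gas phase. The row closes with a 1.5 kcal/mol reaction energy in electronic energy between the separate, relaxed molecules of the two sides at ωB97X-D/def2-TZVP//B3LYP-D3(BJ)/def2-SVP in the gas phase.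

Back to the barrier, then, and we take the single points in the same order, each against the level of the geometries. For the first, going from B3LYP-D3(BJ)/def2-SVP to B3LYP/6-31G(d)//B3LYP-D3(BJ)/def2-SVP, in electronic energy in the gas phase, moves the barrier, counted from the reactant at its lowest located minimum, by 0.2 kcal/mol, which counts as about the same. For the second, going from B3LYP-D3(BJ)/def2-SVP to B3LYP-D3(BJ)/def2-TZVP//B3LYP-D3(BJ)/def2-SVP, in electronic energy in the gas phase, lowers the barrier, counted from the reactant at its lowest located minimum, by 2.8 kcal/mol. For the third, going from B3LYP-D3(BJ)/def2-SVP to M06-2X/def2-TZVP//B3LYP-D3(BJ)/def2-SVP, in electronic energy in the gas phase, raises the barrier, counted from the reactant at its lowest located minimum, by 7.8 kcal/mol. For the fourth, going from B3LYP-D3(BJ)/def2-SVP to ωB97X-D/def2-TZVP//B3LYP-D3(BJ)/def2-SVP, in electronic energy in the gas phase, raises the barrier, counted from the reactant at its lowest located minimum, by 5.3 kcal/mol.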